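Look at this step with me and read it from left to right: `COC(=O)C[C@@:6]1(c2ccccc2)[CH2:1][C:9](=O)[O:8]1>>COC(=O)C[C:6](c1ccccc1)=[O:8].O=[C:9]=[CH2:1]`.

The forecaster's first thought on seeing these structures was that the four-membered lactone ring would fall apart into two molecules. As drawn, from left to right, this step is a [2+2] cycloreversion of a beta-lactone to a ketene and a carbonyl compound.

Now read the drawing as you would at the board. The ring holds four atoms: C6, C1, C9 and O8. C6 bears a phenyl group and an arm that ends in a methyl ester, and it is bonded to the ring oxygen O8. C1 is a methylene carbon, and C9 carries the carbonyl oxygen. Two bonds break, C1-C6 and O8-C9, and they lie across the ring from each other. C1-C9 rises to a double bond, and C6-O8 rises to a double bond.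

What should the substituents do? The forecaster reasoned that stretching C1-C6 would build positive character at C6. It argued that the phenyl group and the oxygen lone pair would both stabilize that charge. Negative character at C1 should spread onto the ring carbonyl. And what about O8-C9? The forecaster argued that stretching this bond would put a positive charge on C9 with little help, but it was probably mistaken about the help, since a lone pair on the carbonyl oxygen stabilizes such an acylium-like charge. So how far should each bond go? C1-C6 was expected to be substantially broken at the transition state, and O8-C9 was expected to stretch only moderately beyond a normal single bond.

Where on the path should the transition state lie? The forecaster reasoned that the new double bonds would be only partly formed there. It judged that the breaking bonds would still be short of their product separation. It concluded that the transition state would be central. And the height of the barrier? The forecaster expected the stabilization at C6 to bring it somewhat below that of an unsubstituted lactone.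

Now turn to the calculation, and take the ring bonds one at a time. For the carbon-carbon bond, the path opens with a C1-C6 distance of 1.55 Å at the reactant end of the path. The optimised saddle structure then has a C1-C6 distance of 2.37 Å at the transition state. The forecast of 2.20 Å for C1-C6 was 0.17 Å too short.

Next, the bond to the ring oxygen. Here you start from an O8-C9 distance of 1.38 Å at the reactant end of the path, and the computed structure has an O8-C9 distance of 1.66 Å at the transition state. The forecast of 1.80 Å for O8-C9 was 0.14 Å too long, which counts as a hit.

How far have the bonds come in electronic terms? For that question, the bond orders are of Wiberg's kind, in the IAO basis and the charges are IAO charges, at B3LYP-D3(BJ)/def2-SVP. You can read a bond order of 0.31 for C1-C6 at the transition state and a bond order of 0.55 for O8-C9 from the calculation. Beside them stand a bond order of 1.37 for C1-C9 and a bond order of 1.28 for C6-O8. C1-C6 has covered 69% of the way to its product bond order. O8-C9 has covered 46% of the way to its product bond order. The two breaking bonds have made 57% of their change in bond order on average. As for the position of the saddle point on the path, the blind forecast that the transition state would be central holds: the transition state is central. The path has a single stage.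

That leaves the energy. Barriers are counted from the reactant at its lowest located minimum; unless something else is named they are given in electronic energy, in the gas phase, at ωB97M-V/def2-TZVP//B3LYP-D3(BJ)/def2-SVP. Compare the two ends of the step, and you meet a reaction energy in electronic energy between the separate, relaxed molecules of the two sides at ωB97M-V/def2-TZVP//B3LYP-D3(BJ)/def2-SVP in the gas phase that comes to 28.5 kcal/mol.

How high is the climb between them? The list opens with a barrier of 49.1 kcal/mol in electronic energy above the reactant at its lowest located minimum at B3LYP-D3(BJ)/def2-SVP in the gas phase. What does the medium do to that value? Going from the gas phase to the SMD (solvation model based on density) continuum model of acetonitrile at B3LYP-D3(BJ)/def2-SVP, in electronic energy, moves the barrier, counted from the reactant at its lowest located minimum, by 0.1 kcal/mol, which counts as about the same. Going from the gas phase to the SMD (solvation model based on density) continuum model of toluene at B3LYP-D3(BJ)/def2-SVP, in electronic energy, moves the barrier, counted from the reactant at its lowest located minimum, by 0.4 kcal/mol, which counts as about the same.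

Back in the gas phase, the calculation also offers a barrier of 54.8 kcal/mol in electronic energy above the reactant at its lowest located minimum at M06-2X/def2-TZVP//B3LYP-D3(BJ)/def2-SVP in the gas phase. Next comes a barrier of 56.9 kcal/mol in electronic energy above the reactant at its lowest located minimum at ωB97X-D/def2-TZVP//B3LYP-D3(BJ)/def2-SVP in the gas phase. Last in the row stands a barrier of 56.0 kcal/mol in electronic energy above the reactant at its lowest located minimum at ωB97M-V/def2-TZVP//B3LYP-D3(BJ)/def2-SVP in the gas phase. The blind forecast of 47.0 kcal/mol for the barrier in electronic energy above the reactant at its lowest located minimum at ωB97M-V/def2-TZVP//B3LYP-D3(BJ)/def2-SVP in the gas phase was 9.0 kcal/mol too low.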